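Start with the ring of six atoms in which the bonds change, and read it off the drawing: `CN(C)C(=O)[C:2]([CH:6]=[CH2:1])=[CH2:9].FC(F)[CH:7]=[O:3]>>CN(C)C(=O)[C:2]1=[CH:6][CH2:1][O:3][C@H:7](C(F)F)[CH2:9]1`. As drawn, from left to right, this step is a hetero-Diels-Alder reaction of a diene with a heterodienophile. Partner A is `[CH2:1]=[CH:6][C:2](=[CH2:9])C(=O)N(C)C`, which bears C1, C2, C6 and C9, and partner B is `[O:3]=[CH:7]C(F)F`, which bears O3 and C7.

Now walk round that ring with me. What has to form? Compare the two sides and you find C9 bonded to C7 and C1 bonded to O3, so two new bonds close the ring. What happens to the rest of it? C9-C2 and C6-C1 each drop to a single bond, C2-C6 rises to a double bond, and C7-O3 drops to a single bond. Which groups sit on these atoms? C1 and C9 are the two methylene ends of partner A, the dimethylamide group stands on C2, and the difluoromethyl group stands on C7.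

That leaves you with some open questions. How long are the new bonds at the saddle point, and which of them has come further? Which partner gives electrons? How high is the climb, and where does the step end?

Take the lengths. This transition state is endo, and the optimised structure has 2.02 Å for C9-C7 and 2.09 Å for C1-O3 at the transition state. Set those beside the finished ring, which has a C9-C7 distance of 1.53 Å at the product end of the path and a C1-O3 distance of 1.41 Å.

How far has each bond come? The bond orders are of Wiberg's kind, in the IAO basis and the charges are IAO charges, at B3LYP-D3(BJ)/def2-SVP. In the calculation, the bond order of C9-C7 at the transition state, 0.47, is larger than that of C1-O3, 0.32. Expressed as progress, C9-C7 stands at 46% of its change in bond order at the transition state, and C1-O3 stands at 33% of its change in bond order. Averaged over the pair, the two forming bonds have made 39% of their change in bond order on average, and this is an early transition state. What of the path as a whole? Along the path the bonds change in one stage.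

Which way does charge move? The calculation finds that partner A has given up 0.23 e of charge at the transition state, and partner B has taken up 0.23 e of charge at the transition state. Look at O3, the atom that receives C1: it carries -0.35 e on O3 at the reactant end of the path and -0.43 e on O3 at the transition state.

So how high is the climb? Unless something else is named, an energy here is an enthalpy at ωB97M-V/def2-TZVP on geometries from B3LYP-D3(BJ)/def2-SVP in the gas phase and a barrier is counted from the separated molecules. For this step the calculation gives an 18.3 kcal/mol barrier above the separated molecules, in enthalpy at ωB97M-V/def2-TZVP//B3LYP-D3(BJ)/def2-SVP in the gas phase.

What does it cost to bend each partner into shape? As computed, the electronic distortion energy of partner B at B3LYP-D3(BJ)/def2-SVP in the gas phase, 13.2 kcal/mol, is smaller than that of partner A, 23.1 kcal/mol. Now bring in the attraction between the bent partners: the 23.1 kcal/mol of electronic energy to distort partner A, the 13.2 kcal/mol of electronic energy to distort partner B and the electronic interaction energy of -26.6 kcal/mol between them add up to the barrier of 9.7 kcal/mol in electronic energy above the separated molecules at B3LYP-D3(BJ)/def2-SVP in the gas phase.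

And where does the step end? The computed step closes with a reaction energy that comes to -31.6 kcal/mol between the separate, relaxed molecules of the two sides, in enthalpy at ωB97M-V/def2-TZVP//B3LYP-D3(BJ)/def2-SVP in the gas phase.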